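`CC[C@H:5]1[CH2:2][CH:8]=[N:9]1`

How far has the C2-C5 bond stretched by the time the step reaches its saddle point? Here is the step as drawn: `CC[C@H:5]1[CH2:2][CH:8]=[N:9]1>>CC/[CH:5]=[N:9]\[CH:8]=[CH2:2]`. As drawn, from left to right, this step is a four-electron ring opening of a 1-azetine.

Reading the structures: the reactant has a four-membered ring. Going round it, C5 is joined to C2, C2 to C8, C8 to N9 and N9 back to C5. C2 is a methylene, C8 and N9 share the double bond, and C5 is the stereocentre carrying the ethyl group. That ethyl group stays on C5 in the open chain, right next to the bond that goes.

The bookkeeping, one bond at a time: C2-C5 breaks. C2-C8 rises to a double bond. N9-C5 rises to a double bond. C8-N9 drops to a single bond. Nothing else changes.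

Open questions for now: how far along is each of these four changes at the saddle point, what happens to the charges on C2 and C5, how high is the climb, and where does the step end?

Start with the stretch. The path starts from C2-C5 at 1.56 Å at the reactant end of the path and arrives at C2-C5 at 2.16 Å at the transition state. That structure has a single imaginary frequency of 674i cm-1.

A note for later: by bond order is meant the Wiberg bond order in the IAO basis, by charge the IAO charge. The breaking bond has a bond order of 0.55 for C2-C5 at the transition state, and C2-C5 stands at 46% of its change in bond order. The other three bonds carry a bond order of 1.35 for C2-C8, a bond order of 1.34 for N9-C5 and a bond order of 1.59 for C8-N9.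

Now the two ends of the breaking bond. One end is C2 with a charge of -0.30 e at the reactant end of the path, then C2 with a charge of -0.37 e at the transition state. The other end is C5 with a charge of 0.03 e at the reactant end of the path, then C5 with a charge of 0.07 e at the transition state.

Where does this structure lie between ring and chain? The saddle point is central. The path has a single stage.

On to the energies: energies are given in electronic energy at B3LYP-D3(BJ)/def2-SVP in the gas phase, unless something else is named, and a barrier is counted from the minimum at the reactant end of the path. The climb comes out as a barrier of 36.7 kcal/mol in electronic energy above the minimum at the reactant end of the path at B3LYP-D3(BJ)/def2-SVP in the gas phase. The step ends with a reaction energy in electronic energy between the minima at the two ends of the path at B3LYP-D3(BJ)/def2-SVP in the gas phase that comes to -6.4 kcal/mol.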